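`[F:3][C:2][F:9].CC(C)(C1CC1)[C:6]#[CH:4]`

The bonds that have to be made are C2-C4 and C2-C6, and the bond that has to give up bond order is C4-C6, in this reaction: `[F:3][C:2][F:9].CC(C)(C1CC1)[C:6]#[CH:4]>>CC(C)(C1CC1)[C:6]1=[CH:4][C@@:2]1([F:3])[F:9]`. As drawn, from left to right, this step is an addition of a singlet carbene to an alkyne (a cyclopropene forms).

What are the two molecules? The carbene is difluorocarbene. Its carbon C2 carries F3 and F9 and no other atom, so it has two bonds as drawn, and the drawing places no formal charge on it. The other molecule is a terminal alkyne. C4 is the end of the triple bond and bears one hydrogen. C6 is the inner alkyne carbon and bears a quaternary carbon.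

What sits on that quaternary carbon? It is bonded to four carbons: C6, the two methyl carbons and one carbon of the cyclopropyl group. None of these substituent atoms takes part in a bond that changes. The two ends of the triple bond therefore differ as drawn: hydrogen on C4, a branched group on C6.

Where does C2 attach? It attaches to both ends of the triple bond in the same step: C2-C4 forms and C2-C6 forms.

What becomes of the link between the alkyne carbons? C4-C6 is a triple bond in the alkyne and a double bond in the product.

What is new in the product? It holds a new three-membered ring. C2, C4 and C6 are the atoms of that ring, and C2 is a ring carbon bearing both fluorines.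

Gas phase, electronic energies, barriers from the separated molecules; the geometries come from B3LYP-D3(BJ)/def2-SVP. 6.0 kcal/mol at B3LYP-D3(BJ)/def2-SVP, 8.9 kcal/mol at B3LYP-D3(BJ)/def2-TZVP: this step's barrier moves by +2.9 kcal/mol between the two. Eight of ten of the 35 steps of its class computed alike show a move between +2.4 kcal/mol and +3.5 kcal/mol, with a median of +2.9 kcal/mol: this step lies inside that span. Add the class's median to a barrier at B3LYP-D3(BJ)/def2-SVP: in eight of ten or more of these steps the sum lay within 0.6 kcal/mol of the barrier at B3LYP-D3(BJ)/def2-TZVP; on a next step of the class allow for as much. For this step the sum is 8.9 kcal/mol and the barrier at B3LYP-D3(BJ)/def2-TZVP 8.9 kcal/mol: 0.0 kcal/mol apart, within the allowance; taken as it is, the barrier at B3LYP-D3(BJ)/def2-SVP misses that at B3LYP-D3(BJ)/def2-TZVP by 2.9 kcal/mol; this step is itself among the 35 steps counted.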